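Two bonds have to form and one has to break in `C[C:1](C)=[O+:9][O-:2].Brc1ccc(C[SH:4])cc1>>C[C:1](C)([O:9][OH:2])[S:4]Cc1ccc(Br)cc1`: C1-S4 and O2-H4 form, and S4-H4 breaks. As drawn, from left to right, this step is an addition of the S-H bond of a single thiol molecule across a carbonyl oxide, computed in the gas phase. Partner A is `C[C:1](C)=[O+:9][O-:2]`, which bears C1, O2 and O9, and partner B is `[SH:4]Cc1ccc(Br)cc1`, which bears S4 and H4. On partner A, C1 carries two methyl groups and a double bond to O9, which is positively charged as drawn. O9 also carries O2, which is negatively charged as drawn. On partner B, S4 holds H4 and a methylene group leading to a benzene ring with a bromine on it. C1-O9 drops to a single bond in the product, where C1 is bound to two methyl groups, S4 and O9, and the former H4 sits on O2.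

Does the hydrogen travel to O2 in the same motion in which the sulfur attaches to the carbon, or does an intermediate stand between them? The path runs in one stage. What lengths do the reacting bonds have at the saddle point? The optimised structure has C1-S4 at 2.75 Å and O2-H4 at 1.33 Å and S4-H4 at 1.57 Å at the transition state. For comparison, the product end has C1-S4 measuring 1.87 Å at the product end of the path and O2-H4 measuring 0.98 Å, and the reactant end has S4-H4 measuring 1.37 Å at the reactant end of the path.

Bond orders take the question further, and bond orders are Wiberg bond orders in the IAO basis and charges are IAO charges, at B3LYP-D3(BJ)/def2-SVP. C1-S4 has covered 23% of the way to its product bond order at the transition state. Then the hydrogen: O2-H4 has covered 37% of the way to its product bond order, and S4-H4 has covered 34% of the way to its product bond order. O2-H4 and S4-H4 are about equally far along at the transition state, and along the path O2-H4 and S4-H4 change together. On average the three forming and breaking bonds stand at 31% of their change in bond order at the transition state, and this is an early transition state.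

What happens to the charge on the atoms that trade the hydrogen? S4 starts with a charge of -0.13 e on S4 at the reactant end of the path and has a charge of -0.22 e on S4 at the transition state. O2 starts with a charge of -0.48 e on O2 at the reactant end of the path and has a charge of -0.40 e on O2 at the transition state. H4 starts with a charge of 0.11 e on H4 at the reactant end of the path and has a charge of 0.18 e on H4 at the transition state. Which partner's filled orbital sits nearest the other's empty one? In the calculation, the gap from the HOMO of partner B to the LUMO of partner A at B3LYP-D3(BJ)/def2-SVP, 4.8 eV, is smaller than the gap from the HOMO of partner A to the LUMO of partner B at B3LYP-D3(BJ)/def2-SVP, 5.1 eV.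

What does it cost to bend the two molecules into this shape? Energies enter here, and energies are given in electronic energy at ωB97M-V/def2-TZVP//B3LYP-D3(BJ)/def2-SVP in the gas phase and a barrier is counted from the separated molecules, unless something else is named. The electronic distortion energy of partner A at B3LYP-D3(BJ)/def2-SVP in the gas phase, 10.1 kcal/mol, and that of partner B, 10.4 kcal/mol, are about the same. Against that cost stands an electronic interaction energy of -28.4 kcal/mol between the two distorted partners at the transition state at B3LYP-D3(BJ)/def2-SVP in the gas phase.

How high is the barrier? The climb comes out as a -2.7 kcal/mol barrier at ωB97M-V/def2-TZVP//B3LYP-D3(BJ)/def2-SVP in the gas phase, in electronic energy, above the separated molecules. The same saddle point stands at an 8.1 kcal/mol barrier at ωB97M-V/def2-TZVP//B3LYP-D3(BJ)/def2-SVP in the gas phase, in electronic energy, above the complex of the two partners. Counted from the separated molecules this barrier is negative: the two first bind to a complex 10.8 kcal/mol below them, and the saddle point still lies below where they started. Where does the step end? It closes with a -43.1 kcal/mol reaction energy at ωB97M-V/def2-TZVP//B3LYP-D3(BJ)/def2-SVP in the gas phase, in electronic energy, between the separate, relaxed molecules of the two sides.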